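Which groups sit on the reacting atoms in `[CH:5]#[N+:9][NH-:1].O=[N+]([O-])c1ccc([C:2]#[CH:3])cc1>>O=[N+]([O-])c1ccc(-[c:2]2[cH:5][n:9][nH:1][cH:3]2)cc1`?

As drawn, from left to right, this step is a 1,3-dipolar cycloaddition of a nitrile imine to an alkyne.

The nitrile imine `[CH:5]#[N+:9][NH-:1]` is a chain of three heavy atoms and carries small groups at its ends. C5 bears one hydrogen and is joined to N9 by a triple bond. N9 stands in the middle with the formal positive charge and bears no hydrogen. N1 bears one hydrogen and the formal negative charge.

What does the alkyne offer? In `O=[N+]([O-])c1ccc([C:2]#[CH:3])cc1` the triple bond C2-C3 stands at the end of the molecule. C3 bears one hydrogen. C2 bears a six-membered carbon ring, and a nitro group stands para to the alkyne on that ring, away from the reacting atoms.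

Which atoms join? Two bonds form. C5-C2 links the hydrogen-bearing carbon of the nitrile imine to the alkyne carbon with the ring on it. N1-C3 links the nitrogen end to the hydrogen-bearing alkyne carbon.

What becomes of the multiple bonds? C5-N9 drops to a double bond. C2-C3 drops to a double bond as well. N9 and N1 stay joined to each other, and the two formal charges are gone from the drawn product.

What is new in `O=[N+]([O-])c1ccc(-[c:2]2[cH:5][n:9][nH:1][cH:3]2)cc1`? The product holds a new five-membered ring of three carbons and two nitrogens. N9 bears no hydrogen, N1, C3 and C5 each keep theirs, and C2 holds the para-nitrophenyl group.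

Gas phase, electronic energies, barriers from the separated molecules; the geometries come from B3LYP-D3(BJ)/def2-SVP.

The barrier of this step: 5.9 kcal/mol at B3LYP-D3(BJ)/def2-SVP; 8.7 kcal/mol at ωB97M-V/def2-TZVP; the move, +2.8 kcal/mol.

Over 103 steps of the class, computed alike, that change has a median of +3.5 kcal/mol; its middle eight tenths run from +2.6 kcal/mol to +4.8 kcal/mol: this step lies inside that span.

What to allow for on a next step of this class computed alike: 1.3 kcal/mol around the barrier at B3LYP-D3(BJ)/def2-SVP with the class's median added, as in eight of ten or more of these steps.

On this step itself 5.9 kcal/mol with the median added gives 9.4 kcal/mol, 0.7 kcal/mol from the 8.7 kcal/mol at ωB97M-V/def2-TZVP: within that allowance; taken as it is, the barrier at B3LYP-D3(BJ)/def2-SVP misses that at ωB97M-V/def2-TZVP by 2.8 kcal/mol; this step is one of the 103 steps counted.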